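In `C[c:1]1[n:7][n:5][n:9](-c2ccoc2)[n:4]1>>C[C:1]#[N+:4][N-:9]c1ccoc1.[N:7]#[N:5]` two bonds have to be broken, C1-N7 and N9-N5.

The step drawn here, read from left to right, is a loss of dinitrogen from a 2,5-disubstituted tetrazole to a nitrile imine.

What is the starting molecule? `C[c:1]1[n:7][n:5][n:9](-c2ccoc2)[n:4]1` is a ring of five atoms, one carbon and four nitrogens. Going round it, C1 is bonded to N7, N7 to N5, N5 to N9, N9 to N4, and N4 to C1.

Does any bond have to be made? Between atoms that stood apart, nothing is joined. C1-N4 and N5-N7 are ring bonds in the reactant, and each of them is drawn as a triple bond in a product.

Which groups sit on the reacting atoms? C1 carries a methyl group. N9 carries a furan ring, bound through a furan carbon that is one atom removed from the furan oxygen. N4, N5 and N7 carry no substituent. Both substituents therefore stand on atoms of the breaking bonds: the methyl group on the carbon end of C1-N7, the furan ring on the nitrogen end of N9-N5. N5 and N7, the two inner ends of those bonds, are bonded to each other and to nothing outside the ring.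

What leaves? With C1-N7 and N9-N5 cut, the pair N5 and N7 comes away as `N#N`, which holds neither of the two groups and bears no formal charge.

What remains? The other three ring atoms stay in one open chain, `C[C:1]#[N+:4][N-:9]c1ccoc1`. Along it, the methyl group is bonded to C1, C1 to N4, N4 to N9, and N9 to the furan ring. The drawing puts a triple bond at C1-N4, a formal plus charge on N4 and a formal minus charge on N9. N4 stays bonded to N9 by a single bond as drawn, and the two substituents now stand at the two ends of the chain.

What stays untouched in the drawing? The methyl group stays on C1, the furan ring stays on N9, and the furan ring itself is drawn alike on both sides. One neutral ring has become two molecules, and the one plus and one minus charge of the chain cancel.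

Counted from the minimum at the reactant end of the path, the energies are electronic, at B3LYP-D3(BJ)/def2-SVP in the gas phase; how far a bond has come is measured by the share made of its change in Wiberg bond order from end to end of the path. The step has a barrier of 39.6 kcal/mol and a reaction energy of +20.0 kcal/mol. The saddle point has C1-N7 at 1.79 Å (bond order 0.53) and N9-N5 at 2.19 Å (bond order 0.31).

On the mean the two breaking bonds have come 68% of their way at the saddle point; the 74 steps of its class computed alike show a median of 68%, eight of ten between 67% and 71%: this step lies at that median. Cut in two at their median reaction energy, +20.4 kcal/mol, these steps stand so: the less uphill half has its saddle points at a median of 68%, the other half at 69%: within a point of each other: in this class the two halves do not part; this step is of the less uphill half. Its class beside two others computed alike, in the order of their median reaction energies; each gives that median and the median of how far the bonds have come at the saddle points: 3,848 steps of the kind a Diels-Alder reaction: -34.9 kcal/mol, 35%; 90 steps of the kind a [3,3]-sigmatropic rearrangement of an allylic imidate to an amide (the Overman type): -19.1 kcal/mol, 45%; this step's own class, 74 steps: +20.4 kcal/mol, 68%. A next step of this step's class has 3 points to allow for around the class's median: eight of ten or more of its steps keep within that.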